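`c12[n:7][c:4]([nH:1]c1/C(C(=O)N(C)C=C2)=C\c1cc(C)c(c(c1)C)OC)[N:6]([CH3:3])[C:2]([C:8](F)(F)F)=[O:5]`

On one side of the moving bond stand the carbonyl oxygen O5 and the trifluoromethyl carbon C8, both attached to C2; on the other stand the methyl carbon C3 and the imidazole carbon C4, both attached to N6. The molecule is drawn here: `c12[n:7][c:4]([nH:1]c1/C(C(=O)N(C)C=C2)=C\c1cc(C)c(c(c1)C)OC)[N:6]([CH3:3])[C:2]([C:8](F)(F)F)=[O:5]`

What happens here is a turn around the bond from carbon to nitrogen of an N-aryl amide. The moving bond is C2-N6, and C4 lies between two ring nitrogens, N7 and the one that carries H1. The energies and coordinates were produced by a neural network potential, OrbMol v2.

The forecaster began from the form in which the imidazole ring lay on the oxygen side, where H1 could reach O5, close a hydrogen-bonded loop and hold the ring in the amide plane, at the price of mild strain between the methyl C3 and the trifluoromethyl group. Ordinary methyl anilides favoured the ring away from oxygen, but the forecaster reasoned that this hydrogen bond reversed the preference, above all in the gas phase, where nothing competed for it. In the other form the ring had to lie beside the trifluoromethyl group, and the forecaster judged that it would twist out of plane and keep only a weak contact between H1 and fluorine, while the methyl rested comfortably near O5; the end was therefore placed above the start. The barrier was read as the cost of breaking the amide resonance plus the cost of breaking the hydrogen bond. The electron-withdrawing acyl group was thought to strengthen the nitrogen's donation into the carbonyl, while the imidazole competed for that electron pair and could partly compensate at the saddle point as the nitrogen pyramidalized. The forecaster also judged that C2-N6 would stretch there as it lost its double-bond character.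

C4 and C3 trade places: C4 is on the side of O5 in the form it leaves, C3 in the form it reaches. The torsion angle O5-C2-N6-C3 moves from about 180° in the form it leaves to 74° at the saddle and to about -5° in the form it reaches. At the saddle point the torsion O5-C2-N6-C4 comes to -68°; it is about 5° in the form it leaves and about -175° in the form it reaches. At the saddle point both groups on N6 lean toward O5, one on each face of the carbonyl plane. Only one of the two paths over the top was computed.

C2-N6 goes from 1.35 Å through 1.43 Å at the saddle point to 1.36 Å. The forecast of 1.45 Å for the axis at the transition state lay 0.02 Å too long. At the transition state the total of the bond angles around N6 comes to about 350°; it is 360° in the form it leaves and 359° in the form it reaches. At the saddle point C2-O5 is 1.19 Å; it is 1.21 Å in the form it leaves and 1.21 Å in the form it reaches, and at the saddle point C2-C8 measures 1.54 Å; it is 1.55 Å in the form it leaves and 1.55 Å in the form it reaches. The potential imitates ωB97M-V with def2-TZVPD. The distance H1···O5 goes from 2.0 Å through 4.6 Å at the saddle point to 4.6 Å. The group joined through C4-N6 turns as well: the twist about C4-N6 (zero when flat) moves from about 5° through about 10° at the saddle point to about 85°.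

Barriers count from the first minimum, as gas-phase electronic energy. The step passes through a saddle point 20.5 kcal/mol above the start. A single starting conformer lies behind the barrier. On the barrier the forecaster offered 19.0 kcal/mol, which is 1.5 kcal/mol too low. The step ends 5.5 kcal/mol above its start, leaving 15.0 kcal/mol for the reverse step. On end minus start the forecaster named 5.0 kcal/mol, which is 0.5 kcal/mol too low.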